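`C[C:5]([CH:1]=[CH2:7])=[CH2:9].CN(C)C(=O)C[CH:8]=[O:6]`

You have one change to think about: the group on C5 of the diene is methyl in one member and chloro in the other. Here is the methyl reaction as drawn, `C[C:5]([CH:1]=[CH2:7])=[CH2:9].CN(C)C(=O)C[CH:8]=[O:6]>>CN(C)C(=O)C[C@H:8]1[CH2:9][C:5](C)=[CH:1][CH2:7][O:6]1`, and here is the chloro diene with the same labels, `Cl[C:5]([CH:1]=[CH2:7])=[CH2:9]`. The partner in both is the aldehyde `CN(C)C(=O)C[CH:8]=[O:6]`. Which bonds have to form? Read the labels and you see that C9-C8 forms and C7-O6 forms, closing a ring of six atoms in the product. C8-O6 drops to a single bond, C1-C7 drops to a single bond, C9-C5 drops to a single bond, and C5-C1 rises to a double bond. Where, then, does the change sit? C5 gains no new partner of its own, but it is joined directly to C9, an atom that gains a bond. C7, the other end of the diene, is linked to C5 through C1.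

You now have two questions in hand. What does the swap do to the barrier, and what does it do to each new bond at the transition state? For every energy below, the level is ωB97M-V/def2-TZVP//B3LYP-D3(BJ)/def2-SVP in the gas phase, the energies are given in electronic energy and a barrier is counted from the separated molecules, unless something else is named. From the methyl member to the chloro member the barrier in electronic energy above the separated molecules at ωB97M-V/def2-TZVP//B3LYP-D3(BJ)/def2-SVP in the gas phase goes down by 2.7 kcal/mol, from 24.1 kcal/mol to 21.4 kcal/mol.

Now open up each transition state. In both members the reacting atoms form a ring of six atoms, and the shape is endo. For reading progress along a bond, the bond orders are of Wiberg's kind, in the IAO basis, at B3LYP-D3(BJ)/def2-SVP. Start with the bond at C9, the atom next to the group. What do you find there? The two members are about the same in the C9-C8 distance, the share of its change in bond order that C9-C8 has made and the share of its change in bond order that C7-O6 has made, all at the transition state. Turn to the other end of the diene and look at C7-O6. How long is it in each member? C7-O6 at the transition state of the chloro member, 2.02 Å, is shorter than that bond at the transition state of the methyl member, 2.10 Å. Within the methyl member, which of the two new bonds has come further? At the transition state of the methyl member, C7-O6 is less advanced than C9-C8. Where on the path does the saddle point stand? The transition state is central in both members. And where does each step end? The methyl member comes to a reaction energy of -29.0 kcal/mol in electronic energy between the separate, relaxed molecules of the two sides at ωB97M-V/def2-TZVP//B3LYP-D3(BJ)/def2-SVP in the gas phase for the methyl member. The chloro member comes to a reaction energy of -30.0 kcal/mol in electronic energy between the separate, relaxed molecules of the two sides at ωB97M-V/def2-TZVP//B3LYP-D3(BJ)/def2-SVP in the gas phase for the chloro member.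

Does the barrier go along with the C7-O6 distance at the transition state? In this pair the lower barrier in electronic energy above the separated molecules at ωB97M-V/def2-TZVP//B3LYP-D3(BJ)/def2-SVP in the gas phase goes with the shorter C7-O6 distance at the transition state.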